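Question: for the step `Fc1c(F)c(F)c(/[CH:9]=[CH:1]/[O:4][CH2:2][CH:3]=[CH2:5])c(F)c1F>>Fc1c(F)c(F)c([C@H:9]([CH2:5][CH:3]=[CH2:2])[CH:1]=[O:4])c(F)c1F`, which bonds change, in what order, and how high is the barrier?

C9 bears the pentafluorophenyl ring and is doubly bonded to C1. C1 bears O4, and O4 is joined to the allyl group at its methylene carbon C2. That allyl group runs on through C3 to the terminal methylene carbon C5. The atoms C9, C1, O4, C2, C3 and C5 thus make an open chain of six atoms. As drawn, C9-C5 forms and O4-C2 breaks. C1-O4 rises to a double bond, C9-C1 drops to a single bond, C2-C3 rises to a double bond and C3-C5 drops to a single bond. In the product, C9 carries the aryl ring, the aldehyde carbon C1 and the new allyl group through C5.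

As drawn, from left to right, this step is a Claisen-type [3,3]-sigmatropic rearrangement of an allyl vinyl or allyl aryl ether, sulfide or amine.

The forecaster reasoned that the aryl ring on C9 should lower the barrier against the bare parent ether, and that the fluorines should damp this benefit. The forecaster reasoned that the electron-poor ring should slow formation of C9-C5, so that the breaking of O4-C2 would run ahead. The forecaster judged that the transition state would lie midway between reactant and product, neither early nor late. It pictured the path as one continuous stage with no intermediate.

For the numbers, the level is B3LYP-D3(BJ)/def2-SVP in the gas phase, the energies are given in electronic energy and a barrier is counted from the minimum at the reactant end of the path, unless something else is named. Likewise, the charges are IAO charges and the bond orders are of Wiberg's kind, in the IAO basis.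

The bonds to watch on the path are C9-C5 and O4-C2. At 3% of the stretch of the path in which the bonds change, the electronic energy at B3LYP-D3(BJ)/def2-SVP in the gas phase is 13.9 kcal/mol above the minimum at the reactant end of the path, with C9-C5 at 2.67 Å (bond order 0.04), O4-C2 at 1.50 Å (0.86).

Where on the path does the transition state lie? 40% of the stretch of the path in which the bonds change lies before the transition state. The blind forecast that the transition state would be central holds: judged by how far the bond changes have come at the transition state, 43% on average (under 40% early, over 60% late), the transition state is central; the per cent of the stretch says where it lies on the way, which is another measure. At the transition state, the reacting atoms C9, C1, O4, C2, C3 and C5 form a ring of six atoms in a chair.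

How high is the climb? The calculation gives a barrier that comes to 31.4 kcal/mol in electronic energy above the minimum at the reactant end of the path at ωB97M-V/def2-TZVP//B3LYP-D3(BJ)/def2-SVP in the gas phase. The path's own level has a barrier that comes to 26.3 kcal/mol in electronic energy above the minimum at the reactant end of the path at B3LYP-D3(BJ)/def2-SVP in the gas phase. The blind forecast of 27.0 kcal/mol for the barrier in electronic energy above the minimum at the reactant end of the path at B3LYP-D3(BJ)/def2-SVP in the gas phase was 0.7 kcal/mol too high, which counts as a hit.

Do C9-C5 and O4-C2 change together or one after the other? O4-C2 reaches half of its change at 35% of the stretch of the path in which the bonds change, and C9-C5 reaches half of its change at 57% of that stretch. At the transition state, O4-C2 is further along than C9-C5. The blind forecast that O4-C2 would change before C9-C5 along the path holds: along the path C9-C5 lags behind O4-C2.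

Now look again at C9-C5 and O4-C2. At 50% of the stretch of the path in which the bonds change, the electronic energy at B3LYP-D3(BJ)/def2-SVP in the gas phase is 25.2 kcal/mol above the minimum at the reactant end of the path, with C9-C5 at 2.28 Å (bond order 0.39), O4-C2 at 2.08 Å (0.27). From the point at 50% of that stretch the energy has 36.2 kcal/mol yet to fall to the minimum at the product end of the path. The step has a reaction energy of -11.0 kcal/mol in electronic energy between the minima at the two ends of the path at B3LYP-D3(BJ)/def2-SVP in the gas phase.

In how many stages does the path run? The blind forecast that the path would run in one stage holds: the path runs in one stage.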